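`C/[N+:1]([CH2-:2])=[CH:4]\C#N.CS[C:9]#[CH:3]`

A cyano group and one hydrogen sit on C4 of the azomethine ylide `C/[N+:1]([CH2-:2])=[CH:4]\C#N`, a methyl group sits on its N1, and C2 is a methylene end with two hydrogens. In the alkyne `CS[C:9]#[CH:3]`, a methylthio group sits on C9, and C3 is the terminal carbon, with one hydrogen. The product is `CS[C:9]1=[CH:3][CH2:2][N:1](C)[C@H:4]1C#N`. As drawn, from left to right, this step is a 1,3-dipolar cycloaddition of an azomethine ylide to an alkyne. The ylide is drawn with a formal plus charge on N1 and a formal minus charge on C2, and its nitrogen is double-bonded to the carbon that holds the cyano group. The product is drawn with no formal charges. Two new bonds stand on the product side, C4-C9 and C2-C3, and each joins a carbon of the ylide to a carbon of the alkyne. No bond is gone outright. C9-C3 is a triple bond in the alkyne and a double bond in the product. The carbon-nitrogen double bond of the ylide is a single bond in the product. The product has a five-membered ring of four carbons and one nitrogen. C4 is drawn as a stereocentre, bearing hydrogen, the cyano group, N1 and C9. The energies are electronic, in the gas phase; reaction energies are differences between the separate, relaxed molecules of the two sides; both levels are run on one set of geometries, from B3LYP-D3(BJ)/def2-SVP. This step's reaction energy reads -67.4 kcal/mol at B3LYP/def2-SVP and -75.0 kcal/mol at B3LYP-D3(BJ)/def2-SVP: a shift of -7.6 kcal/mol. In this class, with 482 steps counted, the shift has its median at -7.4 kcal/mol; -9.2 kcal/mol to -6.0 kcal/mol holds eight of ten; this step, one of those counted, lies inside that span. Given a further step of the class, the estimate of the reaction energy at B3LYP-D3(BJ)/def2-SVP is the value at B3LYP/def2-SVP less 7.4 kcal/mol, give or take 1.8 kcal/mol, as far as that span reaches from the median; such a margin covers the move from one level to the other and says nothing of the error left at the second. Applied to this step, the rule turns -67.4 kcal/mol into -74.8 kcal/mol (less 7.4 kcal/mol); the value computed at B3LYP-D3(BJ)/def2-SVP is -75.0 kcal/mol; the difference, 0.2 kcal/mol, is inside the margin.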